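Here is the drawing: `Fc1ccc([C:1]#[N+:3][CH2-:6])cc1.c1cc(C[C:7]#[CH:2])co1>>Fc1ccc([C:1]2=[N:3][CH2:6][CH:2]=[C:7]2Cc2ccoc2)cc1`. As drawn, from left to right, this step is a 1,3-dipolar cycloaddition of a nitrile ylide to an alkyne. Partner A is `[CH2-:6][N+:3]#[C:1]c1ccc(F)cc1`, which bears C1, N3 and C6, and partner B is `[CH:2]#[C:7]Cc1ccoc1`, which bears C2 and C7.

The forecaster thought first of how reactive partner A should be. It reasoned that this dipole should rank among the most reactive of its kind. I check the atoms next. In partner A, C1 carries the fluorophenyl ring and a triple bond to N3. N3 has a formal positive charge and also carries C6. C6 is a methylene end with a formal negative charge. The forecaster expected C6 to carry a high-lying filled orbital with a large coefficient. It expected donation from that orbital into the empty orbital of the alkyne to rule the step.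

Now partner B. C2 is the terminal alkyne carbon, with its hydrogen. C7 is the inner alkyne carbon, and a methylene on it leads to the furan ring. The forecaster judged this alkyne to be essentially unactivated. It expected that to push the barrier up. It also expected the reactive ylide to keep the barrier down. The forecaster concluded with one figure for the climb above the complex.

Two bonds must form: C1-C7 and C6-C2. The product has a five-membered ring that holds one nitrogen. The forecaster expected C6, as the nucleophilic end, to reach for the terminal C2, as the more electrophilic alkyne carbon, but both premises are probably mistaken: such a nitrile ylide is usually more nucleophilic at C1, and such an alkyne more electron-rich at its terminal carbon. It reasoned that C6-C2 should be the more advanced bond at the transition state. It expected the group on C7 to slow C1-C7, and it expected that bond to stay the longer one. The forecaster reasoned that a strongly exothermic ring closure should give a transition state close to the separated partners. It concluded that the transition state should lie early.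

I turn to the calculation now, one question at a time. How high is the climb? Unless the sentence names something else, read every energy as electronic energy at PBE0-D3(BJ)/def2-TZVP on geometries from B3LYP-D3(BJ)/def2-SVP in the gas phase and every barrier as measured from the complex of the two partners. One figure for the climb is a 3.7 kcal/mol barrier in electronic energy above the separated molecules at B3LYP-D3(BJ)/def2-SVP in the gas phase. The figure I commit to is an 11.6 kcal/mol barrier in electronic energy above the complex of the two partners at PBE0-D3(BJ)/def2-TZVP//B3LYP-D3(BJ)/def2-SVP in the gas phase. The blind forecast of 10.0 kcal/mol for the barrier in electronic energy above the complex of the two partners at PBE0-D3(BJ)/def2-TZVP//B3LYP-D3(BJ)/def2-SVP in the gas phase turned out 1.6 kcal/mol too low, which counts as a hit. And the whole step? The calculation arrives at a reaction energy that comes to -91.3 kcal/mol in electronic energy between the minima at the two ends of the path at PBE0-D3(BJ)/def2-TZVP//B3LYP-D3(BJ)/def2-SVP in the gas phase.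

What does the climb pay for? I look at the two partners in turn. The electronic distortion energy of partner B at B3LYP-D3(BJ)/def2-SVP in the gas phase, 7.0 kcal/mol, is smaller than that of partner A, 12.7 kcal/mol. Facing those two costs stands an electronic interaction energy of -16.1 kcal/mol between the two distorted partners at the transition state at B3LYP-D3(BJ)/def2-SVP in the gas phase.

Next I want the orbitals. I line up the HOMO of partner A at -5.5 eV at B3LYP-D3(BJ)/def2-SVP with the LUMO of partner B at 0.2 eV at B3LYP-D3(BJ)/def2-SVP. Then I line up the HOMO of partner B at -6.3 eV at B3LYP-D3(BJ)/def2-SVP with the LUMO of partner A at -1.6 eV at B3LYP-D3(BJ)/def2-SVP. The gap from the HOMO of partner A to the LUMO of partner B at B3LYP-D3(BJ)/def2-SVP, 5.8 eV, is larger than the gap from the HOMO of partner B to the LUMO of partner A at B3LYP-D3(BJ)/def2-SVP, 4.8 eV.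

Now I follow the charge. By bond order is meant the Wiberg bond order in the IAO basis, by charge the IAO charge, at B3LYP-D3(BJ)/def2-SVP. Partner A has given up 0.10 e of charge at the transition state, and partner B has taken up 0.10 e of charge at the transition state. Atom by atom, I start on partner A with -0.10 e on C1 at the reactant end of the path and 0.05 e on C1 at the transition state. Its methylene end has -0.28 e on C6 at the reactant end of the path and -0.25 e on C6 at the transition state. On partner B I note -0.01 e on C7 at the reactant end of the path and -0.05 e on C7 at the transition state. The terminal carbon has -0.25 e on C2 at the reactant end of the path and -0.27 e on C2 at the transition state.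

I go to the saddle point itself, which shows a single imaginary frequency of 375i cm-1. Its motion is shared out between the two forming bonds. C1-C7 makes up 37% of the stretching of the two forming bonds in the imaginary mode, and C6-C2 makes up 63% of the stretching of the two forming bonds in the imaginary mode.

Now the geometry, bond by bond. The optimised structure has C1-C7 measuring 2.42 Å at the transition state. The forecast of 2.55 Å for C1-C7 turned out 0.13 Å too long, which counts as a hit. I take the other forming bond. Here the optimised structure has C6-C2 measuring 2.49 Å. The forecast of 2.25 Å for C6-C2 turned out 0.24 Å too short. The guess that C1-C7 would stay the longer bond does not hold. For scale I go to the product, with C1-C7 measuring 1.50 Å at the product end of the path and C6-C2 measuring 1.50 Å.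

How far have the bonds come? Along the path C6-C2 and C1-C7 change together. The bond order of C1-C7 at the transition state, 0.20, and that of C6-C2, 0.22, are about the same. C1-C7 has made 18% of its change in bond order at the transition state, and C6-C2 has made 21% of its change in bond order. The two forming bonds have made 20% of their change in bond order on average. That leaves one question, the place of the saddle point on the path. The blind forecast that the transition state would be early holds: the transition state is early.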